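`c1ccc([N-:9][N+:5]#[CH:3])cc1.C[CH:7]=[CH2:2]>>C[C@H:7]1[CH:3]=[N:5][N:9](c2ccccc2)[CH2:2]1`

`c1ccc([N-:9][N+:5]#[CH:3])cc1.C[Se][CH:7]=[CH2:2]>>C[Se][C@H:7]1[CH:3]=[N:5][N:9](c2ccccc2)[CH2:2]1`

The pair shown is made of two reactions of a single class: from left to right as drawn, a 1,3-dipolar cycloaddition of a nitrile imine to an alkene each time.

The single change between the two structures is the group on C7: the methyl member has a methyl group there, the methylseleno member a methylseleno group, bonded to C7 through its selenium. The left-hand side of each reaction holds two molecules. One is the nitrile imine, in both members: a phenyl ring on N9, N9 bonded to N5, and N5 joined by a triple bond to C3, which bears one hydrogen, with a positive formal charge on N5 and a negative one on N9. The other is the alkene, whose double bond runs between C7 and C2, with C2 a methylene end. The right-hand side of each reaction holds one molecule, a five-membered ring running C3, N5, N9, C2, C7 and back to C3. Two bonds are new in it: C3-C7 and N9-C2. C7-C2 drops to a single bond, C3-N5 is a double bond on the right-hand side, and the formal charges on N5 and N9 are gone. On both sides the changed group sits directly on C7, an atom whose bonds change: an alkene carbon on the left-hand side, a ring carbon bonded to C3 and C2 on the right-hand side.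

For both members the reaction energy is taken between the separate, relaxed molecules of the two sides, right-hand side less left-hand side; the level B3LYP-D3(BJ)/def2-SVP and the gas phase are common to the four reaction energies; a difference of 1.0 kcal/mol or less is too close to call; above that, the lower reaction energy is the more negative or less positive one; the same structures, optimised at B3LYP-D3(BJ)/def2-SVP, are used for both kinds of energy, and the harmonic frequencies come from that level; the zero-point-corrected energy of a molecule is its electronic energy together with what its harmonic vibrations hold at absolute zero.

In electronic energy, -63.7 kcal/mol is computed as the reaction energy of the methyl member, -66.2 kcal/mol as that of the methylseleno member, so that the methylseleno member lies 2.5 kcal/mol lower.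

The reaction energies in the zero-point-corrected energy are -58.0 kcal/mol (the methyl member) and -60.7 kcal/mol (the methylseleno member); the methylseleno member's reaction energy is the lower of the two, by 2.7 kcal/mol.

The difference, the methylseleno member's reaction energy less the methyl member's, is what a formal exchange would cost or give: the methylseleno member's reaction forwards together with the methyl member's backwards.

As the kind of energy changes, the methyl member's reaction energy shifts by +5.7 kcal/mol, the methylseleno member's by +5.5 kcal/mol; that takes the difference from -2.5 kcal/mol to -2.7 kcal/mol: a change of 0.2 kcal/mol.

For this class the count runs over 149 pairs, which draw on 178 reactions: the median shift of a reaction energy is 5.7 kcal/mol in size, the median change of a difference 0.3 kcal/mol; eight in ten differences change by 0.5 kcal/mol or less; ranking is possible in electronic energy for 101 pairs: in the zero-point-corrected energy the ranking comes out the same in 97, opposite in none, too close to call in 4; this pair was itself counted.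

If a further pair from the class is to be judged, no correction is applied: the difference in electronic energy is taken over in the zero-point-corrected energy, and eight times out of ten that misses by 0.5 kcal/mol or less; the lower member stays the lower in 97 of 101 pairs that can be ranked; single reaction energies are shifted at least twice as much, 5.7 kcal/mol against 0.3 kcal/mol in the median; the 0.5 kcal/mol reflects how the differences scatter, not how accurate the harmonic treatment is.

This pair: a change of 0.2 kcal/mol in the difference, within the 0.5 kcal/mol that covers eight pairs in ten; the methylseleno member stays the lower member, in electronic energy and in the zero-point-corrected energy.

How often such an estimate holds was counted on some computed cases of the class; for further cases it may hold less often.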